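`CC(C)(C)/[N:9]=[CH:5]/[C:8](C)=[C:6](/C)[CH3:4]`

N9 carries a tert-butyl group and is double-bonded to C5, which bears one hydrogen. C5 is joined to C8, which carries a methyl group and is double-bonded to C6. C6 carries a methyl group of its own and also C4, a methyl carbon that holds H4.

The reaction as drawn is `CC(C)(C)/[N:9]=[CH:5]/[C:8](C)=[C:6](/C)[CH3:4]>>CC(C)(C)[NH:9]/[CH:5]=[C:8](/C)[C:6](C)=[CH2:4]`. Reading across the arrow, H4-N9 forms and H4-C4 breaks. C4-C6 rises to a double bond and C8-C5 rises to a double bond, while C6-C8 drops to a single bond and C5-N9 drops to a single bond. As drawn, from left to right, this step is a [1,5] sigmatropic shift of hydrogen from a methyl group, cis to the imine carbon and facing the lone pair of nitrogen, to the nitrogen of a 1-azadiene, giving a dienamine.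

The forecaster reasoned that H4 would pass from one end of the chain to the other in a single concerted event. It expected the path to rise and fall smoothly through one saddle with no plateau on the way. The forecaster judged H4-C4 to be the weaker bond and expected it to lengthen first, with H4-N9 completing as the double bonds reorganised. It pictured H4 between C4 and N9 at the saddle, which would make the transition state central. The forecaster reasoned that a methyl carbon-hydrogen bond would have to stretch before H4 felt N9, and that this stretching would fix the height of the barrier.

Now to the calculation. Here the level is B3LYP-D3(BJ)/def2-SVP in the gas phase, energies are told in electronic energy and a barrier is measured from the minimum at the reactant end of the path, save where something else is named. Bond orders are Wiberg bond orders in the IAO basis.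

For H4 between C4 and N9, the point at 25% of the stretch of the path in which the bonds change has an electronic energy at B3LYP-D3(BJ)/def2-SVP in the gas phase of 14.2 kcal/mol above the minimum at the reactant end of the path, with 1.69 Å for H4-N9 (bond order 0.12), 1.12 Å for H4-C4 (0.80).

Where does the transition state lie? 48% of the stretch of the path in which the bonds change lies before the transition state. As for the character of that saddle, the blind forecast that the transition state would be central holds: at the transition state the two forming and breaking bonds stand, on average, at 51% of their change in bond order; under 40% counts as early and over 60% as late, so it is central; the per cent of the stretch measures something else, the place on the way.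

Do H4-C4 and H4-N9 change together or one after the other? H4-C4 has made half of its change by 46% of the stretch of the path in which the bonds change, and H4-N9 has made half of its change by 48% of that stretch. H4-C4 and H4-N9 are about equally far along at the transition state. On the sequence, the blind forecast that H4-C4 would change before H4-N9 along the path stays open: the calculation does not settle it.

How high is the climb? The calculation finds a barrier that comes to 27.5 kcal/mol above the minimum at the reactant end of the path, in electronic energy at ωB97M-V/def2-TZVP//B3LYP-D3(BJ)/def2-SVP in the gas phase. Beside it stands a barrier that comes to 23.5 kcal/mol above the minimum at the reactant end of the path, in electronic energy at B3LYP-D3(BJ)/def2-SVP in the gas phase. The blind forecast of 31.0 kcal/mol for the barrier in electronic energy above the minimum at the reactant end of the path at B3LYP-D3(BJ)/def2-SVP in the gas phase was 7.5 kcal/mol too high.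

Once more for H4, C4 and N9, the point at 100% of the stretch of the path in which the bonds change has an electronic energy at B3LYP-D3(BJ)/def2-SVP in the gas phase of 6.5 kcal/mol above the minimum at the reactant end of the path, with 1.02 Å for H4-N9 (bond order 0.83), 1.92 Å for H4-C4 (0.06).

The path goes on beyond the point at 100% of that stretch: the energy there is still 5.8 kcal/mol above the minimum at the product end of the path. The calculation puts the step at a reaction energy of 0.7 kcal/mol between the minima at the two ends of the path, in electronic energy at B3LYP-D3(BJ)/def2-SVP in the gas phase.

The blind forecast that the path would run in one stage holds: the path runs in one stage.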